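`[Pd+:2]([c:6]1s/c(n(c1)-c1cc(C(F)(F)F)ccc1)=N/C(OCC)=O)(<-[OH:1][B-:4]1([c:5]2ccc(cc2)F)OCCO1)<-[P:3](C(C)(C)C)(C(C)(C)C)C`

A: Across this step the ring carbon C6 and the phosphorus P3 both stay on Pd2, and O1 stays on Pd2 and on B4: `[Pd+:2]([c:6]1s/c(n(c1)-c1cc(C(F)(F)F)ccc1)=N/C(OCC)=O)(<-[OH:1][B-:4]1([c:5]2ccc(cc2)F)OCCO1)<-[P:3](C(C)(C)C)(C(C)(C)C)C>>[Pd:2]([c:5]1ccc(F)cc1)(<-[P:3](C(C)(C)C)(C)C(C)(C)C)(<-[OH:1][B:4]1OCCO1)[c:6]1cn(/c(s1)=N\C(=O)OCC)-c1cccc(c1)C(F)(F)F`

B: The origin of both energies and geometries is a neural network potential named OrbMol v2. The ring carrying C6 holds sulfur and nitrogen, its nitrogen bears a phenyl group with a trifluoromethyl substituent, and its imine nitrogen bears an ethoxycarbonyl group.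

A: And the arrow from P3? B: The phosphine is di-tert-butylmethylphosphine, bound through P3.

A: What sits on boron at the outset? B: B4 carries O1, the oxygens of a ring closed by an ethylene bridge, and a phenyl group attached through C5, with fluorine across that ring from C5. The drawing places a plus charge on Pd2 and a minus charge on B4 in the start, and that fluorophenyl group is the one that moves. The step is an aryl transfer from boron to palladium (a transmetalation).

A: Where is C5 before it moves? B: The drawing leaves it out, but C5 bridges B4 and Pd2 from the start.

A: What happens to its bonds? B: The bond Pd2-C5 is completed, and C5-B4 is lost. In the starting form Pd2-C5 is 2.35 Å, at the top of the barrier 2.14 Å, in the final form 2.03 Å. C5-B4 is 1.64 Å in the starting form and 1.99 Å at the top of the barrier.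

A: How is Pd2 arranged at the saddle? B: At the top of the barrier the four atoms on Pd2 pair off, C5 across from P3 and O1 across from C6. The angle P3-Pd2-C5 is 179° at the top of the barrier and 175° in the final form. In the starting form the angle C6-Pd2-C5 is 104°, at the top of the barrier 90°, in the final form 85°.

A: What becomes of the other bonds at the metal and at boron? B: Pd2-C6 keeps the value 1.97 Å from start to end. In the starting form Pd2-P3 is 2.27 Å, at the top of the barrier 2.33 Å, in the final form 2.41 Å. In the starting form B4-O1 is 1.57 Å, at the top of the barrier 1.46 Å, in the final form 1.39 Å.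

A: What did that model learn from? B: The potential imitates ωB97M-V/def2-TZVPD.

A: And how does the energy run? B: Values are gas-phase electronic energy, measured from the starting minimum. The path crosses a saddle point 11.1 kcal/mol above the start. The path started from a single initial conformer.

A: Where does it finish? B: The end lies 1.1 kcal/mol below the start. That leaves a barrier of 12.2 kcal/mol for the way back.

A: What does this path cover? B: This is one step of the cycle, from a complex taken as already formed.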